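Notes to self on this step: `[O:3]=[CH:8][CH2:2][SiH3:1]>>[O:3]([CH:8]=[CH2:2])[SiH3:1]`.

The forecaster reasoned that silicon would manage this step where carbon would not, since silicon should be able to expand its coordination. The step drawn here, read from left to right, is a 1,3-shift of a silyl group from carbon to oxygen.

Reading the drawing slowly, so I can redo this later. On the left, Si1 is bonded to C2, C2 is joined to C8, and C8 carries O3 as a carbonyl oxygen. On the right, Si1 is bonded to O3, and the same three heavy atoms C2, C8 and O3 form the chain. Three hydrogens stay on Si1 on both sides. The Si1-C2 bond breaks and the Si1-O3 bond forms. C8-O3 drops to a single bond, and C2-C8 rises to a double bond.

The forecaster pictured the silyl group between the departing carbon and the arriving oxygen, with both partial bonds long. It reasoned that swapping a silicon-carbon bond for a stronger silicon-oxygen bond should make the step exothermic, even after trading a carbonyl for a weaker alkene. The forecaster expected a real cost at the top all the same. The oxygen lone pair would have to reach silicon from the side while the carbon-silicon bond was still largely intact. The forecaster judged that the three hydrogens on silicon would do nothing to speed that attack. It assumed that neither end of the migration would have an activating substituent to help. The forecaster concluded that these costs would fix the height of the barrier.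

For the look of the transition state, the forecaster argued that an exothermic step should not have a late one. It reasoned that the carbonyl would need to be polarised before silicon left C2, which would keep the transition state from being very early. The forecaster concluded that the transition state would be central. It expected the breaking Si1-C2 bond to be clearly stretched there and the forming Si1-O3 bond to be already fairly short, on account of silicon's ready hypervalence.

Now the calculation. Barriers are counted from the minimum at the reactant end of the path; unless something else is named they are given in free energy (low modes after Grimme, 1 M), in the gas phase, at ωB97M-V/def2-TZVP//B3LYP-D3(BJ)/def2-SVP. The path runs in one stage. The calculation locates a saddle point with a single imaginary frequency of 533i cm-1.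

How high is the pass? The step costs a barrier of 29.5 kcal/mol in free energy (low modes after Grimme, 1 M) above the minimum at the reactant end of the path at ωB97M-V/def2-TZVP//B3LYP-D3(BJ)/def2-SVP in the gas phase. The blind forecast of 30.0 kcal/mol for the barrier in free energy (low modes after Grimme, 1 M) above the minimum at the reactant end of the path at ωB97M-V/def2-TZVP//B3LYP-D3(BJ)/def2-SVP in the gas phase was 0.5 kcal/mol too high, which counts as a hit. The overall balance of the step is a reaction energy of -9.5 kcal/mol in free energy (low modes after Grimme, 1 M) between the minima at the two ends of the path at ωB97M-V/def2-TZVP//B3LYP-D3(BJ)/def2-SVP in the gas phase.

Next the geometry, carbon side to begin with. The path starts from an Si1-C2 distance of 1.90 Å at the reactant end of the path and the saddle point has an Si1-C2 distance of 2.27 Å at the transition state. The forecast of 2.30 Å for Si1-C2 was 0.03 Å too long, which counts as a hit. On the oxygen side, the path ends with an Si1-O3 distance of 1.68 Å at the product end of the path and the saddle point has an Si1-O3 distance of 1.95 Å at the transition state. The forecast of 2.02 Å for Si1-O3 was 0.07 Å too long, which counts as a hit.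

Then the electrons. The charges are IAO charges and the bond orders are of Wiberg's kind, in the IAO basis, at B3LYP-D3(BJ)/def2-SVP. Silicon appears as Si1 with a charge of 0.63 e at the reactant end of the path and Si1 with a charge of 0.75 e at the transition state. The oxygen appears as O3 with a charge of -0.37 e at the reactant end of the path and O3 with a charge of -0.47 e at the transition state. The carbon that silicon leaves appears as C2 with a charge of -0.57 e at the reactant end of the path and C2 with a charge of -0.52 e at the transition state.

Across the chain, the saddle point has a C2-C8 bond order of 1.40 and a C8-O3 bond order of 1.43. Around silicon, the structure has an Si1-O3 bond order of 0.44 and an Si1-C2 bond order of 0.41.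

How far have the two bonds at silicon come? Si1-O3 stands at 55% of its change in bond order, and Si1-C2 stands at 55% of its change in bond order. The pair has a synchronicity of 0.99 at the transition state. The blind forecast that the transition state would be central holds: the saddle point is central.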